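`CN(C)/[CH:6]=[CH:1]/[CH:3]=[CH2:8].CO/[CH:7]=[CH:5]/C#N`

A ring of six atoms, C6, C1, C3, C8, C5 and C7, carries the bond changes of the reaction `CN(C)/[CH:6]=[CH:1]/[CH:3]=[CH2:8].CO/[CH:7]=[CH:5]/C#N>>CO[C@H:7]1[C@H:6](N(C)C)[CH:1]=[CH:3][CH2:8][C@@H:5]1C#N`. The step drawn here, read from left to right, is a Diels-Alder reaction. Two bonds form, C8-C5 and C6-C7, and the product contains a new six-membered carbon ring. C3-C1 gains double-bond character, while C8-C3, C1-C6 and C5-C7 each drop to a single bond. In the product, the dimethylamino group stands on C6, the methoxy group on C7 and the cyano group on C5. The transition state is endo, with the cyano group as the reference group. How high does this saddle point stand above the two separated molecules? How far does that height depend on the kind of energy in which it is counted? And where does the step end?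

One saddle point carries several barriers, each correct for its own kind of energy. The setting, unless another is named: electronic energy, ωB97M-V/def2-TZVP//B3LYP-D3(BJ)/def2-SVP, the gas phase, with a barrier measured from the separated molecules. In this setting the calculation finds a barrier of 29.5 kcal/mol at ωB97M-V/def2-TZVP//B3LYP-D3(BJ)/def2-SVP in the gas phase, in electronic energy, above the separated molecules. Zero-point energy comes next, and the step then has a barrier of 30.7 kcal/mol at ωB97M-V/def2-TZVP//B3LYP-D3(BJ)/def2-SVP in the gas phase, in electronic energy with zero-point energy, above the separated molecules. Enthalpy is the following kind, with a barrier of 29.9 kcal/mol at ωB97M-V/def2-TZVP//B3LYP-D3(BJ)/def2-SVP in the gas phase, in enthalpy, above the separated molecules. At the geometry's own level of theory, the barrier, counted from the separated molecules, moves by 0.4 kcal/mol when enthalpy takes the place of electronic energy at B3LYP-D3(BJ)/def2-SVP in the gas phase: the two values count as about the same. In harmonic free energy the step has a barrier of 43.7 kcal/mol at ωB97M-V/def2-TZVP//B3LYP-D3(BJ)/def2-SVP in the gas phase, in free energy (harmonic, 1 atm), above the separated molecules. For the same change of kind, the barrier, counted from the separated molecules, rises by 14.2 kcal/mol when free energy (harmonic, 1 atm) takes the place of electronic energy at B3LYP-D3(BJ)/def2-SVP in the gas phase.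

The treatment of low modes after Grimme gives each vibration an entropy between that of a harmonic oscillator and that of a free rotor, closer to the rotor the softer the vibration, and it leaves zero-point energy and enthalpy harmonic. With this treatment the step has a barrier of 44.7 kcal/mol at ωB97M-V/def2-TZVP//B3LYP-D3(BJ)/def2-SVP in the gas phase, in free energy (low modes after Grimme, 1 atm), above the separated molecules. The standard state is the remaining choice. For harmonic free energy, the changed standard state gives a barrier of 41.8 kcal/mol at ωB97M-V/def2-TZVP//B3LYP-D3(BJ)/def2-SVP in the gas phase, in free energy (harmonic, 1 M), above the separated molecules. With the low modes treated after Grimme, it gives a barrier of 42.8 kcal/mol at ωB97M-V/def2-TZVP//B3LYP-D3(BJ)/def2-SVP in the gas phase, in free energy (low modes after Grimme, 1 M), above the separated molecules.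

The step ends with a reaction energy of -22.1 kcal/mol at ωB97M-V/def2-TZVP//B3LYP-D3(BJ)/def2-SVP in the gas phase, in electronic energy, between the minima at the two ends of the path. The same path carries a reaction energy of -14.6 kcal/mol at B3LYP-D3(BJ)/def2-SVP in the gas phase, in electronic energy, between the minima at the two ends of the path.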